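The reactant side holds two molecules: `O=[C:2]=[CH:4]Cl`, a ketene with chlorine and hydrogen on its terminal carbon, and `C1CO[CH:6]=[CH:9]C1`, a six-membered ring with one oxygen and one double bond beside that oxygen. The product `O=[C:2]1[C@@H:4](Cl)[C@@H:6]2OCCC[C@H:9]12` has a four-membered ketone ring joined to the oxygen ring. C4-C6 forms and C2-C9 forms. In the calculation, where the path begins, the two partners lie side by side in one complex.

In the order reactant end of the path, transition state, product end, the bonds that change have these Wiberg orders (IAO basis, at B3LYP-D3(BJ)/def2-SVP): C4-C6 0.00, 0.14, 0.97; C2-C9 0.01, 0.58, 0.94; C4-C2 1.69, 1.46, 0.92; C9-C6 1.82, 1.27, 0.95. C2-C9 joins the carbonyl carbon of the ketene to the alkene carbon remote from the ring oxygen, whereas C4-C6 joins the chlorine-bearing carbon to the alkene carbon next to that oxygen; at the transition state C2-C9, which forms, has gone through 61% of its change in bond order, the most among the bonds that form or break, and C4-C6, which forms, through 14%, the least. C2-C9 makes up 90% of the stretching of the two forming bonds in the transition state's imaginary mode (270i cm-1): the largest share.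

Atom by atom, the IAO charge, at B3LYP-D3(BJ)/def2-SVP, in e at the reactant end of the path, the transition state, the product end: C4 -0.37, -0.34, -0.15; C2 0.42, 0.30, 0.38; C9 -0.23, -0.20, -0.19; C6 0.04, 0.15, 0.09. C2 is the central carbon of the ketene, doubly bonded to its oxygen and to C4, and among the labelled atoms C2 has become more negative by 0.12 e on the way to the transition state, more than any other. C6 is the ring carbon bonded directly to the ring oxygen and doubly bonded to C9, and among the labelled atoms C6 has become more positive by 0.11 e on the way to the transition state, more than any other. The Wiberg orders of an atom's own changing bonds, summed at the reactant end of the path, then at the transition state, then at the product end: C2 (C2-C9 and C4-C2): 1.70, 2.04, 1.86, with its highest value at the transition state; C6 (C4-C6 and C9-C6): 1.82, 1.41, 1.92, with its lowest value at the transition state.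

For the cycloaddition of the chloroketene to the alkene of the oxygen ring, the computed path has a barrier in electronic energy above the separated molecules at ωB97M-V/def2-TZVP//B3LYP-D3(BJ)/def2-SVP in the gas phase that comes to 14.5 kcal/mol.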